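Seeing `[CH:7]#[N+:5][CH2-:6].O=[N+]([O-])[C:3]1=[CH:8]CCCC1>>O=[N+]([O-])[C@@:3]12CCCC[C@@H:8]1[CH:7]=[N:5][CH2:6]2`, the first thought is of a ring closing: two new carbon-carbon bonds must tie a three-atom chain onto a ring alkene. The product carries a five-membered ring fused to the six-membered ring. A forecaster with only these drawings would start there and then ask which end goes where.

As drawn, from left to right, this step is a 1,3-dipolar cycloaddition of a nitrile ylide to an alkene.

Partner A is `[CH:7]#[N+:5][CH2-:6]`, which bears N5, C6 and C7, and partner B is `O=[N+]([O-])[C:3]1=[CH:8]CCCC1`, which bears C3 and C8.

The nitro group sits on C3, and C8 is the other alkene carbon. In the drawn product C7 is bonded to C8 and C6 is bonded to C3. The forecaster judged C3 the harder site to reach, since it already bears the nitro group and would become quaternary. The forecaster argued that the nitro group would make C8 the natural point of attack for C6 (probably a mistake, since the more nucleophilic end of such a nitrile ylide is usually the nitrile carbon, here C7), yet in this orientation C8 would receive C7. The forecaster concluded that this orientation would be somewhat less favorable than the alternative. The forecaster reasoned that the C7-C8 distance would be noticeably shorter than the C6-C3 distance at the saddle point, since bringing C6 close to C3 would cost repulsion with the nitro oxygens and the ring. The forecaster expected an early transition state with both new bonds still long, since partner A should be very reactive and the ring closure strongly exothermic. The forecaster inferred that the supposedly mismatched orientation and the quaternary centre would add to the barrier.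

Now to the calculation: unless something else is named, barriers are counted from the separated molecules and given in electronic energy, in the gas phase, at ωB97M-V/def2-TZVP//B3LYP-D3(BJ)/def2-SVP. Level after level on the same structures (the saddle point and the minima on both sides, from B3LYP-D3(BJ)/def2-SVP), the barrier in electronic energy above the separated molecules in the gas phase reads 2.9 kcal/mol at B3LYP-D3(BJ)/def2-TZVP, 3.7 kcal/mol at M06-2X/def2-TZVP, 3.1 kcal/mol at ωB97X-D/def2-SVP and 4.2 kcal/mol at ωB97M-V/def2-TZVP. The blind forecast of 11.0 kcal/mol for the barrier in electronic energy above the separated molecules at ωB97M-V/def2-TZVP//B3LYP-D3(BJ)/def2-SVP in the gas phase came out 6.8 kcal/mol too high. For the ring closure as a whole, the calculation gives a reaction energy that comes to -75.0 kcal/mol between the separate, relaxed molecules of the two sides, in electronic energy at ωB97M-V/def2-TZVP//B3LYP-D3(BJ)/def2-SVP in the gas phase.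

Next come the frontier orbitals of the two separate molecules. Partner A offers the HOMO of partner A at -5.8 eV at B3LYP-D3(BJ)/def2-SVP, and partner B offers the LUMO of partner B at -2.3 eV at B3LYP-D3(BJ)/def2-SVP. Looking at both possible pairings, the gap from the HOMO of partner B to the LUMO of partner A at B3LYP-D3(BJ)/def2-SVP, 7.2 eV, is larger than the gap from the HOMO of partner A to the LUMO of partner B at B3LYP-D3(BJ)/def2-SVP, 3.5 eV.

Then the geometry of the saddle point, starting with the bond to the alkene carbon that has no nitro group. The optimised structure has a C7-C8 distance of 2.21 Å at the transition state. The forecast of 2.15 Å for C7-C8 came out 0.06 Å too short, which counts as a hit. At the carbon with the nitro group, the structure shows a C6-C3 distance of 2.69 Å. The forecast of 2.45 Å for C6-C3 came out 0.24 Å too short. For scale, the finished ring has a C7-C8 distance of 1.52 Å at the product end of the path and a C6-C3 distance of 1.54 Å.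

Getting the two molecules into that arrangement has a price. Partner A needs 8.4 kcal/mol of electronic energy to distort partner A into its transition-state shape at B3LYP-D3(BJ)/def2-SVP in the gas phase. Partner B needs 7.0 kcal/mol of electronic energy to distort partner B into its transition-state shape at B3LYP-D3(BJ)/def2-SVP in the gas phase. Set against that cost stands an electronic interaction energy of -14.8 kcal/mol between the two distorted partners at the transition state at B3LYP-D3(BJ)/def2-SVP in the gas phase.

For the bonding itself, the charges are IAO charges and the bond orders are of Wiberg's kind, in the IAO basis, at B3LYP-D3(BJ)/def2-SVP. The new bonds appear as C7-C8 with a bond order of 0.33 at the transition state and C6-C3 with a bond order of 0.15. The old bonds of the two partners appear as C8-C3 with a bond order of 1.51 and N5-C6 with a bond order of 1.52. On the charge side, one end of partner A has -0.22 e on C7 at the reactant end of the path, set beside -0.07 e on C7 at the transition state. Along the path the bonds change in one stage, and along the path C7-C8 changes before C6-C3. In terms of progress, C7-C8 has made 32% of its change in bond order at the transition state, and C6-C3 has made 15% of its change in bond order. On average the two forming bonds stand at 24% of their change in bond order. As to where the saddle point stands on the path, the blind forecast that the transition state would be early holds: the saddle point is early.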